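A: The forecaster was given the structures, the bonds that change, the level and the medium, and no number of the calculation. The step as drawn is `C[NH:1][O:6][CH:2](C)C>>C[N@@H+:1]([O-:6])[CH:2](C)C`.

B: What can anyone read off that?

A: N1 carries a methyl group and a hydrogen and is bonded to O6, and O6 carries the isopropyl carbon C2. In the product C2 stands on N1, N1 bears a positive formal charge and O6 a negative one. C2-O6 breaks and C2-N1 forms, and the bond between N1 and O6 stays in place.

B: Where did the forecaster go from there?

A: The forecaster pictured C2 bridging N1 and O6 with both of its bonds stretched. The forecaster reasoned that a closed-shell shift between two centres with lone pairs would be orbitally awkward.

B: Was anything in the substituents supposed to help?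

A: The forecaster argued that the isopropyl carbon could carry some positive character while bridging. The methyl group should make N1 a somewhat better nucleophile. The forecaster judged neither effect large enough to make the migration easy.

B: And the shape of the saddle point?

A: The forecaster reasoned that the separated charges would put the product well above the reactant. The forecaster concluded that such an uphill step should have a late transition state resembling the product. The forecaster inferred each stretched length from that bond's ordinary length at its own end of the path.

B: So there are the two lengths, the look of the transition state and the barrier to check. What kind of point has the calculation located?

A: The calculation locates a saddle point with a single imaginary frequency of 789i cm-1. Of the stretching of the two forming and breaking bonds in the imaginary mode, C2-N1 makes up 54%.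

B: Take the oxygen side. How long has that bond grown?

A: The optimised structure shows a C2-O6 distance of 1.43 Å at the reactant end of the path and a C2-O6 distance of 1.93 Å at the transition state. The forecast of 2.00 Å for C2-O6 was 0.07 Å too long, which counts as a hit.

B: And on the nitrogen side?

A: The path has a C2-N1 distance of 1.54 Å at the product end of the path and a C2-N1 distance of 1.90 Å at the transition state. The forecast of 1.90 Å for C2-N1 was exactly right, which counts as a hit.

B: How far has each bond changed in electronic terms?

A: The bond orders are of Wiberg's kind, in the IAO basis and the charges are IAO charges, at B3LYP-D3(BJ)/def2-SVP. The saddle point carries a C2-N1 bond order of 0.43 at the transition state and a C2-O6 bond order of 0.34. C2-N1 stands at 49% of its change in bond order, and C2-O6 stands at 69% of its change in bond order. On average the two forming and breaking bonds stand at 59% of their change in bond order. The blind forecast that the transition state would be late does not hold: the transition state is central. Along the path the bonds change in one stage.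

B: What happens to the charges on the two heteroatoms?

A: The calculation places -0.35 e on O6 at the reactant end of the path and -0.61 e on O6 at the transition state. Beside them stand -0.24 e on N1 at the reactant end of the path and -0.11 e on N1 at the transition state.

B: Now the climb. How high is it?

A: Energies are given in electronic energy at ωB97M-V/def2-TZVP//B3LYP-D3(BJ)/def2-SVP in the gas phase, unless something else is named, and a barrier is counted from the minimum at the reactant end of the path. Across the step the calculation gives a 14.4 kcal/mol reaction energy in electronic energy between the minima at the two ends of the path at ωB97M-V/def2-TZVP//B3LYP-D3(BJ)/def2-SVP in the gas phase. On the geometries optimised at B3LYP-D3(BJ)/def2-SVP, the saddle point's and those of the minima on both sides, the barrier in electronic energy above the minimum at the reactant end of the path in the gas phase comes to 75.8 kcal/mol at B3LYP-D3(BJ)/def2-SVP, 77.8 kcal/mol at M06-2X/def2-TZVP and 75.3 kcal/mol at ωB97M-V/def2-TZVP. The blind forecast of 58.0 kcal/mol for the barrier in electronic energy above the minimum at the reactant end of the path at ωB97M-V/def2-TZVP//B3LYP-D3(BJ)/def2-SVP in the gas phase was 17.3 kcal/mol too low.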